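`C[C:8](C)=[N+:9](c1ccc(Cl)cc1)[BH3-:1]`

Start with the bonds you have to make and break, H1-C8 and B1-H1, and read them off the reaction as drawn: `C[C:8](C)=[N+:9](c1ccc(Cl)cc1)[BH3-:1]>>C[CH:8](C)[N:9](c1ccc(Cl)cc1)[BH2:1]`. As drawn, from left to right, this step is a hydride shift from boron to carbon in the Lewis adduct of a borane and an imine. The step starts from the Lewis adduct of the borane and the imine, and the B-N bond stays; the saddle point and the path are computed here for that adduct alone, in the gas phase.

What stands on the left? You have `[BH3-:1][N+:9](=[C:8](C)C)c1ccc(Cl)cc1`, one molecule with two formal charges in it: minus on B1, plus on N9. B1 is a boron carrying three hydrogens, and H1 is one of those three. N9 is the imine nitrogen, drawn with a double bond to C8, and it carries a phenyl ring with a chlorine para to N9. C8 carries two methyl groups. And on the right? You have `[BH2:1][N:9](c1ccc(Cl)cc1)[CH:8](C)C`, again one molecule, and this one has no formal charge anywhere. Which bond is new? H1-C8 forms, and C8 becomes a saturated carbon, the centre of an isopropyl group on N9. Which bond is gone? B1-H1 breaks, and B1 is left with two hydrogens and no formal charge. What happens to the double bond? C8-N9 drops to a single bond, and N9 loses its formal charge. How are the two ends of the hydrogen's path connected? B1 and C8 are both bonded to N9 and have no bond to each other, on either side of the drawing. You are looking at one hydrogen that starts on B1 and ends on C8, across N9.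

For both reaction energies the reactant side's energy is taken off the product side's: a difference between the reactant and the product, each at its lowest located minimum; throughout this class one molecule becomes another; the level is B3LYP-D3(BJ)/def2-SVP in the gas phase, for geometries and harmonic frequencies too. For this step the calculation gives a reaction energy of -24.3 kcal/mol in electronic energy and of -21.4 kcal/mol with zero-point energy: its correction is +2.9 kcal/mol. The correction is a change in zero-point energy, the energy that every vibration keeps even at absolute zero: as many molecules leave as entered, and what changes is how stiff the vibrations are. Over 14,077 computed steps of every class in which one molecule becomes another (up to 26 non-hydrogen atoms), the middle one of the corrections is 0.0 kcal/mol; four in five stay between -0.9 kcal/mol and +1.8 kcal/mol; where no class is known, nothing is added to the electronic reaction energy; keep a margin of 1.8 kcal/mol. Narrowed to this class (90 counted steps) the median correction is +1.8 kcal/mol and four in five fall between +1.1 kcal/mol and +2.8 kcal/mol; this step's own correction lies over that range. The finer rule puts the reaction energy with zero-point energy of a further step of the class at its electronic reaction energy plus 1.8 kcal/mol, margin 1.0 kcal/mol, as far as that range reaches from the median; the two margins come from how far the corrections scatter; the error of the level itself is in neither. This step by the coarser rule: -24.3 kcal/mol unchanged, against -21.4 kcal/mol from the calculation, a gap of 2.9 kcal/mol, outside that rule's margin of 1.8 kcal/mol. The class's rule yields -24.3 kcal/mol plus 1.8 kcal/mol, that is -22.5 kcal/mol, and leaves 1.1 kcal/mol to the computed -21.4 kcal/mol: outside the class's margin of 1.0 kcal/mol; the nearer estimate is the class's.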